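`C[BH-:9](C)[N+:1](C1CCC1)=[CH2:2]>>C[B:9](C)[N:1](C1CCC1)[CH3:2]`

`CC(=O)OC[N+:1]([BH-:9](C)C)=[CH2:2]>>CC(=O)OC[N:1]([B:9](C)C)[CH3:2]`

The pair shown is made of two reactions of a single class: from left to right as drawn, a hydride shift from boron to carbon in the Lewis adduct of a borane and an imine each time.

In both reactions one molecule stands on the left-hand side and one on the right-hand side, and the same atoms react. On the left, B9 carries H9 and two methyl groups, is bonded to N1 and bears a formal negative charge; N1 bears a formal positive charge and is double-bonded to the methylene carbon C2. On the right, both formal charges are gone: B9 has three bonds, to N1 and to its two methyl groups, and C2 is a methyl carbon on N1. The right-hand side has the H9-C2 bond, which the left-hand side lacks, and the B9-H9 bond is lost; C2-N1 drops to a single bond. One group differs between the two reactions, and it stands on N1 on each side, an atom whose bond to C2 changes. In the cyclobutyl member this group is a four-membered carbon ring. One ring carbon is the atom bonded to N1. The acetoxymethyl member carries a methylene carbon bonded to N1, and that carbon bears the single-bonded oxygen of an acetate ester, whose carbonyl stands one atom beyond that oxygen.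

Reaction energies are ranked with their signs, the more negative being the lower, and not ranked at 1.0 kcal/mol or less apart; the four numbers rest on the structures optimised in the gas phase; a reaction energy is, for both members, the difference between the reactant and the product, each at its lowest located minimum, left-hand side subtracted from right-hand side; only the medium changes; the reaction energies stay electronic and at B3LYP-D3(BJ)/def2-SVP.

Taken in the gas phase, the reaction energy is -35.0 kcal/mol in the cyclobutyl member's case and -39.8 kcal/mol in the acetoxymethyl member's; the acetoxymethyl member's reaction energy is the lower of the two, by 4.8 kcal/mol.

In a conductor-like polarizable continuum model of acetonitrile, -29.6 kcal/mol is computed as the reaction energy of the cyclobutyl member, -34.7 kcal/mol as that of the acetoxymethyl member; the two differ by 5.1 kcal/mol, with the acetoxymethyl member the lower.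

Run the acetoxymethyl member's reaction forwards and the cyclobutyl member's backwards, on paper: the energy of that exchange is the acetoxymethyl member's reaction energy less the cyclobutyl member's.

Putting the conductor-like model of acetonitrile in place of the gas phase shifts the cyclobutyl member's reaction energy by +5.4 kcal/mol and the acetoxymethyl member's by +5.1 kcal/mol; the difference between the two changes by 0.3 kcal/mol, from -4.8 kcal/mol to -5.1 kcal/mol.

From 80 reactions of this class 115 pairs were formed and counted: a reaction energy shifts by 5.5 kcal/mol in the median, a difference by 0.6 kcal/mol (sizes only); eight in ten differences change by 1.0 kcal/mol at most; 79 pairs can be ranked in the gas phase, and in the conductor-like model of acetonitrile the ranking is unchanged in 69, reversed in none and lost, as too close, in 10; this pair was itself counted.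

For one more pair from the class, the difference in the gas phase is kept as the estimate in the conductor-like model of acetonitrile, with 1.0 kcal/mol either way covering eight cases out of ten; in 69 of the 79 ranked pairs the lower member stays the same; single reaction energies are shifted at least twice as much, 5.5 kcal/mol against 0.6 kcal/mol in the median; the 1.0 kcal/mol reflects how the differences scatter, not how accurate the continuum model is.

Held against that rule, this pair's difference changes by 0.3 kcal/mol, within the rule's 1.0 kcal/mol; the ranking is the same both times: the acetoxymethyl member lies lower in the gas phase and in the conductor-like model of acetonitrile.

How often such an estimate holds was counted on some computed cases of the class; for further cases it may hold less often.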